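The same two molecules, `Brc1ccoc1` and `O=CCF`, stand at the start of all four paths in this case, and they differ only in how the pair is joined. One of the four, the exo para path, is drawn as `Br[c:5]1[cH:3][cH:9]o[cH:2]1.FC[CH:7]=[O:8]>>FC[C@H:7]1[C@H:9]2O[C@H:2]([C:5](Br)=[CH:3]2)[O:8]1`. Its labels serve for every path. The five-membered ring carries bromine on C5, and C5 has C2 and C3 as neighbours. C9 is bonded to C3 and to the ring oxygen, and that oxygen also holds C2. In the partner, C7 and O8 are joined by the carbon-oxygen double bond.

Two bonds form on every path, and the fork lies in which atom goes where. On the para paths, C9-C7 and C2-O8 form, placing O8 on the neighbour of the bromine-bearing C5. On the meta paths, C2-C7 and C9-O8 form, placing C7 on that neighbour. Each of these two pairs of bonds then goes by two names, exo and endo. The four products are `FC[C@@H:7]1[O:8][C@@H:2]2O[C@H:9]1[CH:3]=[C:5]2Br` for exo para, `FC[C@@H:7]1[O:8][C@@H:9]2[CH:3]=[C:5](Br)[C@H:2]1O2` for endo meta, `FC[C@@H:7]1[O:8][C@H:2]2O[C@@H:9]1[CH:3]=[C:5]2Br` for endo para and `FC[C@H:7]1[O:8][C@@H:9]2[CH:3]=[C:5](Br)[C@H:2]1O2` for exo meta. In the drawn products of the para paths, C3-C5 rises to a double bond, while C9-C3, C5-C2 and C7-O8 each drop to a single bond. At each transition state the reacting atoms form a ring of six atoms.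

By bond order is meant the Wiberg bond order in the IAO basis, at B3LYP-D3(BJ)/def2-SVP. How far has each new bond come at each transition state? How high is each barrier above the shared zero, and can the four paths be told apart?

The exo para path comes up for inspection now. C9-C7 stands at 61% of its change in bond order at the transition state of the exo para path, and C2-O8 stands at 39% of its change in bond order. The two forming bonds have made 50% of their change in bond order on average. For the energies, what follows is electronic energy at ωB97M-V/def2-TZVP on geometries from B3LYP-D3(BJ)/def2-SVP in the gas phase, with each barrier counted from the separated molecules, wherever nothing else is named. The calculation assigns this path a barrier of 21.4 kcal/mol in electronic energy above the separated molecules at ωB97M-V/def2-TZVP//B3LYP-D3(BJ)/def2-SVP in the gas phase on the exo para path.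

The endo meta path makes the other pair of bonds. C2-C7 stands at 63% of its change in bond order at the transition state of the endo meta path, and C9-O8 stands at 39% of its change in bond order. This path has a barrier of 20.3 kcal/mol in electronic energy above the separated molecules at ωB97M-V/def2-TZVP//B3LYP-D3(BJ)/def2-SVP in the gas phase on the endo meta path.

The endo para path returns to the bonds of the exo para path. C9-C7 stands at 61% of its change in bond order at the transition state of the endo para path, and C2-O8 stands at 40% of its change in bond order. Its transition state comes to a barrier of 21.2 kcal/mol in electronic energy above the separated molecules at ωB97M-V/def2-TZVP//B3LYP-D3(BJ)/def2-SVP in the gas phase on the endo para path.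

The exo meta path remains. C2-C7 stands at 64% of its change in bond order at the transition state of the exo meta path, and C9-O8 stands at 38% of its change in bond order. Here the computed structure shows a barrier of 19.9 kcal/mol in electronic energy above the separated molecules at ωB97M-V/def2-TZVP//B3LYP-D3(BJ)/def2-SVP in the gas phase on the exo meta path.

Can the two meta paths be separated? The barrier in electronic energy above the separated molecules at ωB97M-V/def2-TZVP//B3LYP-D3(BJ)/def2-SVP in the gas phase of the endo meta path and that of the exo meta path lie 0.4 kcal/mol apart, which counts as about the same. On that pair, the exo meta path and the endo meta path lie too close to name a winner. The four paths span a range of 1.5 kcal/mol between the lowest and the highest value of the barrier in electronic energy above the separated molecules at ωB97M-V/def2-TZVP//B3LYP-D3(BJ)/def2-SVP in the gas phase in the series. Within the para pair, the barrier in electronic energy above the separated molecules at ωB97M-V/def2-TZVP//B3LYP-D3(BJ)/def2-SVP in the gas phase on the endo para path, 21.2 kcal/mol, and that on the exo para path, 21.4 kcal/mol, are about the same. Across the fork between meta and para, the barrier in electronic energy above the separated molecules at ωB97M-V/def2-TZVP//B3LYP-D3(BJ)/def2-SVP in the gas phase on the exo meta path, 19.9 kcal/mol, is lower than that on the endo para path, 21.2 kcal/mol. The second such pairing reads the same way from the other side: the barrier in electronic energy above the separated molecules at ωB97M-V/def2-TZVP//B3LYP-D3(BJ)/def2-SVP in the gas phase on the exo para path, 21.4 kcal/mol, is higher than that on the endo meta path, 20.3 kcal/mol.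

What sets the transition states apart in their structure? On the balance of the new bonds, at the transition state of the exo para path, C2-O8 is less advanced than C9-C7. In the meta pair, at the transition state of the endo meta path, C2-C7 is further along than C9-O8, and at the transition state of the exo meta path, C2-C7 is further along than C9-O8. The calculation finds a synchronicity of 0.79 at the transition state of the exo para path and a synchronicity of 0.77 at the transition state of the endo meta path. The other two structures show a synchronicity of 0.80 at the transition state of the endo para path and a synchronicity of 0.75 at the transition state of the exo meta path. As for the place of the saddle point along each path, the transition state is central in all four paths.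

The two sides of each reaction can be set against each other as well. The para paths come to a reaction energy of -3.6 kcal/mol in electronic energy between the separate, relaxed molecules of the two sides at ωB97M-V/def2-TZVP//B3LYP-D3(BJ)/def2-SVP in the gas phase on the exo para path and a reaction energy of -2.6 kcal/mol in electronic energy between the separate, relaxed molecules of the two sides at ωB97M-V/def2-TZVP//B3LYP-D3(BJ)/def2-SVP in the gas phase on the endo para path. The meta paths have a reaction energy of -2.7 kcal/mol in electronic energy between the separate, relaxed molecules of the two sides at ωB97M-V/def2-TZVP//B3LYP-D3(BJ)/def2-SVP in the gas phase on the endo meta path and a reaction energy of -3.8 kcal/mol in electronic energy between the separate, relaxed molecules of the two sides at ωB97M-V/def2-TZVP//B3LYP-D3(BJ)/def2-SVP in the gas phase on the exo meta path.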